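`C=C/[CH:3]=[N+:2](/C)[O-:6].C[C:7]#[C:1]C(F)F`

How does the ring in this reaction get made, and how high is the climb to it?

Start with the ring of five reacting atoms, C3, N2, O6, C1 and C7, in the reaction as drawn: `C=C/[CH:3]=[N+:2](/C)[O-:6].C[C:7]#[C:1]C(F)F>>C=C[C@@H:3]1[N:2](C)[O:6][C:1](C(F)F)=[C:7]1C`. The step drawn here, read from left to right, is a 1,3-dipolar cycloaddition of a nitrone to an alkyne.

Read the left side slowly. In the nitrone, C3 is double-bonded to N2, and C3 also carries a vinyl group. N2 carries a methyl group and O6, with a formal positive charge on N2 and a formal negative charge on O6. In the alkyne, C7 and C1 share a triple bond; C7 carries a methyl group and C1 a difluoromethyl group.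

Now the right side. C3-C7 forms and O6-C1 forms. C3-N2 drops to a single bond, and C7-C1 is drawn as a double bond. The product molecule has a ring of five atoms. Each group stays on its own atom: the vinyl group on C3, a methyl group on N2, the difluoromethyl group on C1 and a methyl group on C7. O6 now stands between N2 and C1, and C7 between C3 and C1.

So the drawing tells us which atoms must meet: C3 with C7, and O6 with C1. What it leaves open lies along the path, and to follow the path we need a convention for the numbers. The level is B3LYP-D3(BJ)/def2-SVP in the gas phase and the energies are given in electronic energy, unless something else is named; a barrier is counted from the complex of the two partners. The bond orders are of Wiberg's kind, in the IAO basis and the charges are IAO charges.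

Where does the transition state lie? The transition state lies at 46% of the stretch of the path in which the bonds change. Watch the two atom pairs named above, C3 with C7 and O6 with C1: 46% into the stretch of the path in which the bonds change, the electronic energy at B3LYP-D3(BJ)/def2-SVP in the gas phase stands at 19.4 kcal/mol above the complex of the two partners; C3-C7 is 2.23 Å long (bond order 0.32), O6-C1 is 2.00 Å long (0.36).

How high is the barrier on this path? The calculation arrives at a barrier in electronic energy above the complex of the two partners at B3LYP-D3(BJ)/def2-SVP in the gas phase that comes to 19.4 kcal/mol, with a barrier in electronic energy above the complex of the two partners at ωB97M-V/def2-TZVP//B3LYP-D3(BJ)/def2-SVP in the gas phase that comes to 20.2 kcal/mol standing beside it.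

How far have the two forming bonds come at the transition state? The two forming bonds have made 34% of their change in bond order at the transition state, on average: by that measure (under 40% early, over 60% late) it is early; where it lies on the way, in per cent of the stretch, is another measure.

Now keep moving along the path, to the same atoms, C3 with C7 and O6 with C1: 96% into the stretch of the path in which the bonds change, the electronic energy at B3LYP-D3(BJ)/def2-SVP in the gas phase stands at 17.5 kcal/mol below the complex of the two partners; C3-C7 is 1.61 Å long (bond order 0.91), O6-C1 is 1.46 Å long (0.95).

Then at 96% of that stretch the path is not yet at its end: the energy there lies 14.0 kcal/mol above the minimum at the product end of the path. The calculation finds a reaction energy in electronic energy between the minima at the two ends of the path at B3LYP-D3(BJ)/def2-SVP in the gas phase that comes to -31.5 kcal/mol.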